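`c1c(ccc(OC)c1)[NH:1][C@@H:4]1[CH2:8][CH2:5][CH2:6][C@@H:7]([O:2]C(N(C)C)=O)[CH2:3]1`

The part that moves is the ring C4-C8-C5-C6-C7-C3, with C3 linking C4 and C7: `c1c(ccc(OC)c1)[NH:1][C@@H:4]1[CH2:8][CH2:5][CH2:6][C@@H:7]([O:2]C(N(C)C)=O)[CH2:3]1`. N1 on C4 carries a benzene ring with a methoxy group at the opposite ring position, and O2 on C7 belongs to a dimethylcarbamate group. What happens here is a cyclohexane ring passing out of its chair. The two minima are a chair and a twist-boat. In the chair, N1 on C4 is equatorial and O2 on C7 is axial. A neural network potential named OrbMol v2 provided coordinates and energies.

The forecaster took the bare ring as the baseline, with a strained crest on the way out of the chair and a twist-boat some way above it. With C4 and C7 linked through C3, the forecaster read the two groups as trans and judged that they would shift those baseline values only a little. The oxygen on C7 was thought to pay a small price in the chair through contacts with axial hydrogens, and that price would be released on leaving it, as a trans pair can sit roughly isoequatorial on a twist-boat. At the crest, eclipsing around the flattened stretch of ring was expected to add a small torsional penalty at the substituted carbons, offsetting part of that relief and leaving the barrier at or just under the parent value. The aryl amine on C4 was treated as a spectator, although its hydrogen might reach toward the carbamate carbonyl oxygen in the twist-boat, a small gain partly offset by attraction to the folded group in the start. The forecaster committed to a barrier and an end state each a little under the parent values.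

The measure is gas-phase electronic energy, from the starting form, unless noted. The computation returns a barrier of 11.0 kcal/mol in electronic energy, with a barrier of 10.8 kcal/mol in free energy at 298 K, low modes after Grimme alongside it. A single starting conformer underlies the barrier. The guess for the barrier in electronic energy, 10.2 kcal/mol, came out 0.8 kcal/mol too low. The end lies 5.8 kcal/mol above the start in electronic energy. The free energy of the step at 298 K comes to 5.4 kcal/mol. For the end minus the start in electronic energy the guess stood at 4.8 kcal/mol, 1.0 kcal/mol too low. That leaves 5.2 kcal/mol in electronic energy for the reverse step. The ring's puckering amplitude reads 0.59 Å at the saddle point, against 0.56 Å in the chair and 0.79 Å in the twist-boat. The potential stands in for ωB97M-V in def2-TZVPD. Whether this chair is the lower of the two was not computed. Other ways out of this chair, and the other chair, were not computed.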